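In `[H]/[C-:4]=[NH+:9]/C#N.O[CH2:6]O>>N#C[NH:9][CH2:4][CH:6](O)O`, a cyano group sits on N9, right next to the reacting carbon C4, and two hydroxyl groups sit on the other reacting carbon, C6. This step is classed by the bonds that change in it: a carbon-carbon bond forms, a carbon-hydrogen bond forms, a carbon-hydrogen bond breaks and a carbon-nitrogen double bond becomes a single bond; the other members are steps that start from two molecules, taken from a public data set and computed anew, that share this pattern. In the steps of one class the same bonds change and the same ones share an atom; the members have at most 10 non-hydrogen atoms.

The nitrogen partner is a short open chain. C4 carries one hydrogen and a formal negative charge, and it is double-bonded to N9, which carries a formal positive charge, one hydrogen and the cyano group. The carbon partner is methanediol: C6 holds two hydroxyl groups and two hydrogens, and one of those hydrogens is H6. The drawing calls for four bond changes. C6-H6 breaks, C4-H6 forms, C6-C4 forms as the new carbon-carbon bond between the partners, and C4-N9 drops to a single bond. At the saddle point, C4, C6 and H6 form a ring of three atoms, with N9 outside it. The product is a single neutral molecule with no formal charges. Its C4 bears two hydrogens, one of them the former H6, and is bonded to both C6 and N9, while its C6 now bears one hydrogen beside the two hydroxyl groups.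

Both barriers count from the separated molecules, at B3LYP-D3(BJ)/def2-SVP, with geometries and harmonic frequencies of that level, as ideal gases at 298.15 K and 1 atm each; in this class two molecules meet at the saddle point. A free energy of activation holds more than the electronic barrier: the changes in zero-point energy and thermal enthalpy, and the entropy change times minus the temperature. A correction of +9.4 kcal/mol leads from this step's barrier of 3.9 kcal/mol in electronic energy to 13.3 kcal/mol in free energy. By itself the entropy term is +11.0 kcal/mol: two molecules that moved freely are one unit at the saddle point, and that motion is now vibration. Four in five of 38 counted steps of the class show a correction from +7.8 kcal/mol to +10.6 kcal/mol, median +9.3 kcal/mol; this step's correction lies inside that range. With only the electronic barrier of a further step in hand: add 9.3 kcal/mol, keep 1.5 kcal/mol as margin; at least four of five counted steps lay inside. Checked on this step itself: 13.2 kcal/mol from the rule, 13.3 kcal/mol from the calculation, a distance of 0.1 kcal/mol, inside the margin. This step's electronic barrier is better taken from ωB97M-V/def2-TZVP, which on the same geometries gives 15.5 kcal/mol.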